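Student: How high is the barrier of `C[N:2]([NH2:3])[CH:6](C)[C:4](=O)O>>[H]/[N:3]=[N+:2](/C)[CH-:6]C.O=[CH:4]O`, and what does the answer depend on when two kinds of calculation are used?

Tutor: The bond to make is C4-H3, and the bonds to break are C6-C4 and N3-H3. In this step a carbon-hydrogen bond forms, a carbon-carbon bond breaks, a hydrogen-nitrogen bond breaks and a nitrogen-nitrogen single bond becomes a double bond; the steps of its class, steps that start from one molecule, taken from a public data set and computed anew, all share this pattern of bonds between the same elements. For the class it counts which bonds change and which of them share an atom, nothing else in the molecule; no member has more than 10 non-hydrogen atoms.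

Let us take the structures in turn. The reactant, `C[CH:6]([C:4](=O)O)[N:2](C)[NH2:3]`, is a single molecule and a carboxylic acid. Its carboxyl carbon, C4, is bonded to C6, and C6 also carries a methyl group, one hydrogen and N2. N2 carries a methyl group of its own and is bonded to N3, an amino nitrogen with two hydrogens, one of them H3. H3 starts on nitrogen and ends on carbon. At the saddle point the reacting atoms H3, N3, N2, C6 and C4 form a ring of five atoms. Two molecules come out of the step. One is formic acid, `O=[CH:4]O`, in which C4 now bears the former H3 beside its carbonyl oxygen and hydroxyl group. The other is `[H]/[N:3]=[N+:2](/C)[CH-:6]C`: there N2-N3 rises to a double bond, N3 now bears one hydrogen, N2 bears a formal positive charge and C6 bears a formal negative charge.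

The geometries come from B3LYP-D3(BJ)/def2-SVP; the barriers, electronic energies in the gas phase, count from the minimum at the reactant end of the path. Between B3LYP-D3(BJ)/def2-SVP and ωB97M-V/def2-TZVP this step's barrier moves by +5.9 kcal/mol: from 56.2 kcal/mol to 62.1 kcal/mol. That move has a median of +7.3 kcal/mol in its class (57 steps computed alike) and runs from +5.9 kcal/mol to +8.8 kcal/mol in eight of ten: this step lies at the lower edge of that span. Add the class's median to a barrier at B3LYP-D3(BJ)/def2-SVP: in eight of ten or more of these steps the sum lay within 1.5 kcal/mol of the barrier at ωB97M-V/def2-TZVP; on a next step of the class allow for as much. With nothing added this step's barriers at B3LYP-D3(BJ)/def2-SVP and at ωB97M-V/def2-TZVP lie 5.9 kcal/mol apart; the class's median added gives a sum of 63.5 kcal/mol, 1.4 kcal/mol away: within the allowance. This step is itself among the 57 steps counted.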